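A: Four bonds have to change in `CO[C@H:6]1[CH:3]=[C:2](C[Si](C)(C)C)[C:1]1=O>>CO/[CH:6]=[CH:3]\[C:2](C[Si](C)(C)C)=[C:1]=O`: C1-C6 breaks, C1-C2 rises to a double bond, C3-C6 rises to a double bond, and C2-C3 drops to a single bond.

B: Does any new connection between atoms appear?

A: None. The reactant is a four-membered ring of C1, C2, C3 and C6. C1-C6 breaks, and those same four atoms stand as an open chain.

B: What does each ring atom carry?

A: C1 is the carbonyl carbon, and its oxygen stays attached. C2 bears the trimethylsilylmethyl group, C3 bears one hydrogen, and C6 bears the methoxy group and one hydrogen.

B: Where is the stereocentre?

A: At C6, the one stereocentre of the reactant. In the product C6 is a doubly bonded carbon, so that stereocentre is gone.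

B: What stands at the two ends of the open chain?

A: One end is C1, doubly bonded to both C2 and its oxygen, which makes a ketene. The other end is C6, still bearing the methoxy group and doubly bonded to C3.

B: Is that double bond drawn with a defined geometry?

A: Yes. The methoxy oxygen and C2 stand cis across C3-C6 in the product as drawn.

B: So from C6 to the oxygen the drawn bonds run double, single, double, double?

A: Yes, and the trimethylsilylmethyl group stays on C2, which is now a ketene carbon. None of the bonds around silicon is among the four that change.

B: What does it take to open the ring?

A: No structure was relaxed in a solvent: each number there rests on single points at the gas-phase geometries and is set against the gas phase; energies are electronic, at B3LYP-D3(BJ)/def2-SVP, the barrier counted from the minimum at the reactant end of the path; 0.5 kcal/mol or less counts as about the same.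

B: And the height of the pass itself?

A: The ring opening has, in the calculation, a barrier of 32.9 kcal/mol in the gas phase.

B: The conductor-like model raises the barrier by 1.7 kcal/mol in acetonitrile and raises it by 0.9 kcal/mol in toluene.

A: SMD raises the barrier by 2.0 kcal/mol in acetonitrile and raises it by 1.3 kcal/mol in toluene.

B: The conductor-like model and SMD lie within 0.5 kcal/mol of each other in the barrier, for each solvent.

A: The charges are IAO charges.

B: The labelled atoms are the carbonyl carbon C1, C2 with the trimethylsilylmethyl group, C3 with its hydrogen and C6 with the methoxy group; C1-C6 breaks, C1-C2 and C3-C6 rise to double bonds, and C2-C3 drops to a single bond.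

A: The labelled atoms bear about as much charge, whatever its sign, at the transition state as at the reactant end of the path.

B: In every 100 steps computed alike whose labelled atoms bear about as much charge, signs aside, at the transition state, acetonitrile in the conductor-like model lowers the barrier in 48, raises it in 17 and leaves it about the same in 35: this step belongs to the 17 with the higher barrier; in SMD acetonitrile raises this step's barrier.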